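In `COC(=O)[C:3](C#N)=[N+:8]=[N-:6].OC[C:9]#[CH:4]>>COC(=O)[C@:3]1(C#N)[N:8]=[N:6][C:9](CO)=[CH:4]1`, C3 on the left carries a methyl ester group and a cyano group, and its third neighbour is N8 of a diazo unit that ends in N6. The step drawn here, read from left to right, is a 1,3-dipolar cycloaddition of a diazo compound to an alkyne. In the diazo compound, C3 is doubly bonded to N8, which bears a formal positive charge, and N8 is bonded to the terminal N6, which bears a formal negative charge. The alkyne is propargyl alcohol: C4 is its terminal carbon and bears a hydrogen, and C9 is its internal carbon and bears the hydroxymethyl group. The product is a neutral five-membered ring made up of C3, N8, N6, C9 and C4. Two bonds form: C3-C4 joins the diazo carbon to the terminal alkyne carbon, and N6-C9 joins the terminal nitrogen to the carbon bearing the hydroxymethyl group. C3-N8 drops to a single bond. C4-C9, a triple bond in the alkyne, is a double bond in the ring, and the ring holds a second double bond at N8-N6. With N8 and C4 beside the ester and cyano groups, C3 has four different neighbours and is a stereocentre, drawn in one configuration. The energies are electronic, in the gas phase; by reaction energy is meant the difference between the separate, relaxed molecules of the two sides; the two levels differ in how the energy is computed, not in the structures: the geometries are those of B3LYP-D3(BJ)/def2-SVP. This step's reaction energy is -41.3 kcal/mol at B3LYP-D3(BJ)/def2-SVP and -43.4 kcal/mol at ωB97M-V/def2-TZVP: a shift of -2.1 kcal/mol. In this class, with 479 steps counted, the shift has a median of -2.4 kcal/mol, eight of ten from -4.2 kcal/mol to -0.6 kcal/mol; this step is among those counted and lies inside that span. For a further step in this class, its reaction energy at B3LYP-D3(BJ)/def2-SVP less 2.4 kcal/mol stands for the one at ωB97M-V/def2-TZVP, allowing 1.8 kcal/mol, that span's farthest reach from its median; it is the shift's spread that the margin measures: how near either level comes to the true value is another matter. Applied to this step, the rule turns -41.3 kcal/mol into -43.7 kcal/mol (less 2.4 kcal/mol); the calculation at ωB97M-V/def2-TZVP has -43.4 kcal/mol; the two values lie 0.3 kcal/mol apart, inside the margin.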